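Read the drawing before anything else, here `CC(C)[C:2]([C:7](C)=[O:1])=[C:6]=[O:10].C[C:8]#[CH:3]>>CC(C)[c:2]1[c:7](C)[o:1][cH:3][c:8](C)[c:6]1=[O:10]`. C2 carries the isopropyl group and sits between C7 and C6. C7 carries a methyl group and the carbonyl oxygen O1, so this end is an acetyl group. C6 is the ketene carbon, with O10 on it. In the alkyne, C8 carries a methyl group and C3 is the terminal carbon with its hydrogen. As drawn, from left to right, this step is a [4+2] cycloaddition of an alpha-oxoketene with an alkyne to a 4H-pyran-4-one. Two bonds form: O1-C3 and C6-C8. Read round the drawn ring: O1, C7, C2, C6, C8, C3, with O10 left on C6 as the ring carbonyl.

Now what one would expect from these structures alone. The forecaster reasoned that C6 was the most electrophilic site and that the alkyne was the only electron-rich partner. The forecaster concluded that C6-C8 should develop first. It judged O1 a weakly nucleophilic oxygen, so it expected O1-C3 to lag. The forecaster argued that a full first bond would leave a zwitterion with no good place for charge on a bare alkyne carbon, so it expected one stage with no intermediate. The forecaster reasoned that the methyl group on C8 would sit in the less favourable sense for the alkyne's polarization. It thought an unactivated alkyne would be a poor nucleophile, and it expected the reactivity of the oxoketene to keep the barrier short of prohibitive. The forecaster pictured a central transition state since the alkyne would have to bend considerably and the ring closure should be very exothermic.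

Conventions before any numbers: what follows is electronic energy at B3LYP-D3(BJ)/def2-SVP in the gas phase wherever nothing else is named, with each barrier counted from the complex of the two partners. Bond orders are Wiberg bond orders in the IAO basis.

Look at O1 with C3 and C6 with C8: 3% into the stretch of the path in which the bonds change, the electronic energy at B3LYP-D3(BJ)/def2-SVP in the gas phase stands at 15.4 kcal/mol above the complex of the two partners; O1-C3 is 2.41 Å long (bond order 0.05), C6-C8 is 2.49 Å long (0.08).

Where does the transition state lie? The transition state comes at 34% of the stretch of the path in which the bonds change. The blind forecast that the transition state would be central does not hold: the two forming bonds have made 25% of their change in bond order at the transition state, on average: by that measure (under 40% early, over 60% late) it is early; where it lies on the way, in per cent of the stretch, is another measure.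

How high does it stand? In the calculation the climb comes out as a 29.4 kcal/mol barrier in electronic energy above the complex of the two partners at ωB97M-V/def2-TZVP//B3LYP-D3(BJ)/def2-SVP in the gas phase, beside a 23.0 kcal/mol barrier in electronic energy above the complex of the two partners at B3LYP-D3(BJ)/def2-SVP in the gas phase. The blind forecast of 28.0 kcal/mol for the barrier in electronic energy above the complex of the two partners at B3LYP-D3(BJ)/def2-SVP in the gas phase was 5.0 kcal/mol too high.

Do O1-C3 and C6-C8 change together or one after the other? The blind forecast that C6-C8 would change before O1-C3 along the path stays open: the calculation does not settle it.

Now the shape of the whole path: the forecast that the path would run in one stage holds: the path has a single stage.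

Back to O1-C3 and C6-C8 once more: 96% into the stretch of the path in which the bonds change, the electronic energy at B3LYP-D3(BJ)/def2-SVP in the gas phase stands at 35.4 kcal/mol below the complex of the two partners; O1-C3 is 1.45 Å long (bond order 1.01), C6-C8 is 1.50 Å long (1.00).

At 96% of that stretch the path is not yet at its end: the energy there lies 24.2 kcal/mol above the minimum at the product end of the path. The calculation gives a -59.6 kcal/mol reaction energy in electronic energy between the minima at the two ends of the path at B3LYP-D3(BJ)/def2-SVP in the gas phase.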